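`Cl[c:3]1o[cH:6][cH:8][cH:2]1.C/[CH:4]=[CH:9]/C=O`

Before any barrier is quoted, what has to happen to the atoms? Two bonds form in this step, C3-C9 and C6-C4, between the furan `Cl[c:3]1[cH:2][cH:8][cH:6]o1` and the enal `C/[CH:4]=[CH:9]/C=O`. Within the furan ring C3-C2 drops to a single bond and C8-C6 drops to a single bond, while C2-C8 rises to a double bond. In the enal C9-C4 drops to a single bond. The reacting atoms form a ring of six at the transition state, which is endo, and the product is the oxygen-bridged bicycle `C[C@H]1[C@@H]2C=C[C@@](Cl)(O2)[C@@H]1C=O`.

How high is the saddle point, and what has to be named before a number means anything? The convention comes before the energies: barriers are counted from the separated molecules; unless something else is named they are given in electronic energy, in the gas phase, at ωB97M-V/def2-TZVP//B3LYP-D3(BJ)/def2-SVP. On those terms the calculation finds a barrier in electronic energy above the separated molecules at ωB97M-V/def2-TZVP//B3LYP-D3(BJ)/def2-SVP in the gas phase that comes to 20.0 kcal/mol.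

Is that the only honest number for this saddle point? The kind of energy is the next thing to ask about. Zero-point energy is the vibrational energy that a molecule keeps even in its lowest vibrational state. With it included, the same climb appears as a barrier in electronic energy with zero-point energy above the separated molecules at ωB97M-V/def2-TZVP//B3LYP-D3(BJ)/def2-SVP in the gas phase that comes to 21.5 kcal/mol. What does the thermal correction do? The enthalpy version is a barrier in enthalpy above the separated molecules at ωB97M-V/def2-TZVP//B3LYP-D3(BJ)/def2-SVP in the gas phase that comes to 20.7 kcal/mol. And the free energy? Here the computed value is a barrier in free energy (harmonic, 1 atm) above the separated molecules at ωB97M-V/def2-TZVP//B3LYP-D3(BJ)/def2-SVP in the gas phase that comes to 34.7 kcal/mol. How are the low modes handled? Treated after Grimme, they lead to a barrier in free energy (low modes after Grimme, 1 atm) above the separated molecules at ωB97M-V/def2-TZVP//B3LYP-D3(BJ)/def2-SVP in the gas phase that comes to 35.2 kcal/mol. Which standard state is meant? Changing it gives a barrier in free energy (low modes after Grimme, 1 M) above the separated molecules at ωB97M-V/def2-TZVP//B3LYP-D3(BJ)/def2-SVP in the gas phase that comes to 33.3 kcal/mol.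

From where is all this counted? The two partners also form a complex, and that complex is a second starting point. Counted from it, the optimised structures yield a barrier in electronic energy above the complex of the two partners at ωB97M-V/def2-TZVP//B3LYP-D3(BJ)/def2-SVP in the gas phase that comes to 23.3 kcal/mol. In free energy the same zero gives a barrier in free energy (harmonic, 1 atm) above the complex of the two partners at ωB97M-V/def2-TZVP//B3LYP-D3(BJ)/def2-SVP in the gas phase that comes to 27.4 kcal/mol. How far apart do the two zeros lie at the level of the geometries? There, counted from the complex of the two partners the barrier in electronic energy at B3LYP-D3(BJ)/def2-SVP in the gas phase is 6.0 kcal/mol higher than counted from the separated molecules. The depth of the complex is no sharp number here: in a double-zeta basis close partners borrow each other's basis functions, and that lowers both the complex and the transition state by a few kcal/mol against the separated molecules.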